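Student: when somebody quotes the barrier of this allyl shift, which number do they mean?

Tutor: Let us look at the molecule before any number. The reactant `N#C[c:10]1[c:5]([O:6][CH2:4][CH:8]=[CH2:1])cc[cH:3][cH:11]1` is a benzene ring that carries an allyloxy group on C5 and a cyano group on the neighbouring carbon C10. The allyl chain runs from O6 through C4 and C8 to the terminal methylene C1. In the product `N#C[C@:10]1([CH2:1][CH:8]=[CH2:4])[C:5](=[O:6])C=C[CH:3]=[CH:11]1` the chain has turned round. O6-C4 breaks, C10-C1 forms and the allyl double bond moves from C8-C1 to C4-C8, so C10 ends with four carbon neighbours, the cyano group among them, and C5 carries a ketone oxygen. Six of the labelled atoms make up the ring of the transition state, which has the boat shape.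

The forecaster reasoned that the boat arrangement would cost more than a chair. It thought that building a quaternary carbon next to the cyano group would push the barrier up further, and that the cyano group could offset part of this by stabilising negative charge at C10. For the reaction energy the forecaster argued that the new carbonyl and the new carbon-carbon bond would be outweighed by the loss of the benzene ring's stabilisation. It expected no way back to a phenol, so the product should lie above the ether.

Now the energies, and a convention for them: what follows is electronic energy at ωB97M-V/def2-TZVP on geometries from B3LYP-D3(BJ)/def2-SVP in the gas phase wherever nothing else is named, with each barrier counted from the reactant at its lowest located minimum. The saddle point then stands at a barrier in electronic energy above the reactant at its lowest located minimum at ωB97M-V/def2-TZVP//B3LYP-D3(BJ)/def2-SVP in the gas phase that comes to 45.0 kcal/mol. On that quantity, the blind forecast of 37.0 kcal/mol for the barrier in electronic energy above the reactant at its lowest located minimum at ωB97M-V/def2-TZVP//B3LYP-D3(BJ)/def2-SVP in the gas phase lies 8.0 kcal/mol under the calculated value. The blind forecast of 9.0 kcal/mol for the reaction energy in electronic energy between the separate, relaxed molecules of the two sides at ωB97M-V/def2-TZVP//B3LYP-D3(BJ)/def2-SVP in the gas phase lies 6.5 kcal/mol under the calculated value.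

Next we go through the kinds of energy in turn. To begin, going from electronic energy to electronic energy with zero-point energy at B3LYP-D3(BJ)/def2-SVP in the gas phase lowers the barrier, counted from the reactant at its lowest located minimum, by 2.0 kcal/mol. With thermal terms added, going from electronic energy to enthalpy at B3LYP-D3(BJ)/def2-SVP in the gas phase lowers the barrier, counted from the reactant at its lowest located minimum, by 2.2 kcal/mol. The harmonic treatment yields a barrier in free energy (harmonic, 1 atm) above the reactant at its lowest located minimum at ωB97M-V/def2-TZVP//B3LYP-D3(BJ)/def2-SVP in the gas phase that comes to 43.9 kcal/mol. Treating the soft vibrations differently, one obtains a barrier in free energy (low modes after Grimme, 1 atm) above the reactant at its lowest located minimum at ωB97M-V/def2-TZVP//B3LYP-D3(BJ)/def2-SVP in the gas phase that comes to 43.5 kcal/mol.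

The standard state of a free energy for dissolved species is a fixed reference concentration of one mole per litre in place of a reference pressure. Quoted for that state, the same saddle point has a barrier in free energy (harmonic, 1 M) above the reactant at its lowest located minimum at ωB97M-V/def2-TZVP//B3LYP-D3(BJ)/def2-SVP in the gas phase that comes to 43.9 kcal/mol.

The remaining choice is the starting point of the count. Following the path back from the saddle point ends in a minimum of its own, and from there the calculation finds a barrier in electronic energy above the minimum at the reactant end of the path at ωB97M-V/def2-TZVP//B3LYP-D3(BJ)/def2-SVP in the gas phase that comes to 42.9 kcal/mol.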